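At the transition state of this step, how much bond is there on each side of the reacting carbon? The step as drawn: `c1(C(=O)/C=C/c2ccccc2)cc2c(n(C[N:4](C)C)c(=O)o2)cc1.C[CH2:8][Br:2]>>c1(/C=C/C(c2cc3c(n(C[N+:4](C)(C)[CH2:8]C)c(o3)=O)cc2)=O)ccccc1.[Br-:2]`. The drawing shows a halide displacement at carbon by a tertiary amine.

Reading the left side: in the substrate, N4 carries two methyl groups and a methylene, and that methylene joins it to the nitrogen of a five-membered ring holding a ring oxygen and a carbonyl group. This ring is fused to a benzene ring, which bears a ketone side chain with a carbon-carbon double bond, ending in a phenyl group. In the bromoethane, C8 is a methylene with a methyl group and Br2 on it. Two bonds change: N4-C8 forms and C8-Br2 breaks. On the right, N4 has four carbons and a formal positive charge, and Br2 stands alone as bromide.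

The open questions: how long are N4-C8 and C8-Br2 in the transition structure, what are their bond orders, how straight is the N4-C8-Br2 angle, and which partner gives up charge?

For a baseline, the reactant has C8-Br2 at 1.95 Å at the path's reactant end. The saddle point shows lengths of 1.99 Å for N4-C8 and 2.53 Å for C8-Br2 at the transition state. Its three reacting atoms make an angle N4-C8-Br2 of 161° at the saddle. On the bookkeeping, Wiberg bond orders and charges stem from GFN2-xTB. In those terms, the transition state has N4-C8 with a bond order of 0.34 at the saddle and C8-Br2 with a bond order of 0.53.

Which partner gives? The substrate has given up charge at the transition state, and the bromoethane has taken up charge at the transition state.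

The product shows N4-C8 at 1.52 Å at the end of the path.

Now the height. A neural network potential named OrbMol v2 provided coordinates and energies. Note for later: gas-phase electronic energy is meant, counted from the isolated molecules, unless said otherwise. This step carries a barrier of 26.8 kcal/mol. One initial conformer stands behind the barrier. The potential mimics ωB97M-V in def2-TZVPD.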